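The reactant `C[C:9]1(C)[CH2:7][O:3][CH:2]1O` is drawn as a four-membered ring of C2, O3, C7 and C9. C2 carries a hydroxy group and one hydrogen, C9 carries two methyl groups, and C7 is a methylene group between C9 and O3. The step as drawn is `C[C:9]1(C)[CH2:7][O:3][CH:2]1O>>C[C:9](C)=[CH:2]O.[O:3]=[CH2:7]`. Two ring bonds break, C9-C7 and C2-O3, and the ring opens into two molecules. C9-C2 rises to a double bond in `CC(C)=CO`, which keeps the hydroxy group and both methyl groups, and C7-O3 rises to a double bond in `C=O`.

At the saddle point the reacting atoms form a ring of four atoms. That saddle point and the minima on both sides were optimised at B3LYP-D3(BJ)/def2-SVP in the gas phase, and every other level discussed here is a single point on those geometries. How high is the saddle point, what is the reaction energy, and how far do these numbers differ from level to level?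

What follows is electronic energy at B3LYP-D3(BJ)/def2-SVP in the gas phase wherever nothing else is named, with each barrier counted from the minimum at the reactant end of the path. For this ring opening the calculation finds a barrier in electronic energy above the minimum at the reactant end of the path at B3LYP-D3(BJ)/def2-SVP in the gas phase that comes to 57.5 kcal/mol. The two ends of the path are related by an 11.3 kcal/mol reaction energy in electronic energy between the minima at the two ends of the path at B3LYP-D3(BJ)/def2-SVP in the gas phase.

The nearest level by name is B3LYP/def2-SVP, which carries no dispersion term. The single point there yields a barrier in electronic energy above the minimum at the reactant end of the path at B3LYP/def2-SVP//B3LYP-D3(BJ)/def2-SVP in the gas phase that comes to 58.1 kcal/mol. For the two ends of the path it yields an 11.1 kcal/mol reaction energy in electronic energy between the minima at the two ends of the path at B3LYP/def2-SVP//B3LYP-D3(BJ)/def2-SVP in the gas phase. At B3LYP-D3(BJ)/def2-SVP, in electronic energy, the D3(BJ) dispersion term moves the barrier, counted from the minimum at the reactant end of the path, by 0.6 kcal/mol, which counts as about the same.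

The remaining two levels differ from the geometry's own in functional and in basis set. At M06-2X/def2-TZVP the calculation arrives at a barrier in electronic energy above the minimum at the reactant end of the path at M06-2X/def2-TZVP//B3LYP-D3(BJ)/def2-SVP in the gas phase that comes to 60.8 kcal/mol. The two ends of the path there stand at a 13.9 kcal/mol reaction energy in electronic energy between the minima at the two ends of the path at M06-2X/def2-TZVP//B3LYP-D3(BJ)/def2-SVP in the gas phase. Going from B3LYP-D3(BJ)/def2-SVP to M06-2X/def2-TZVP//B3LYP-D3(BJ)/def2-SVP, in electronic energy in the gas phase, raises the barrier, counted from the minimum at the reactant end of the path, by 3.3 kcal/mol.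

The final single point is at ωB97M-V/def2-TZVP. It yields a barrier in electronic energy above the minimum at the reactant end of the path at ωB97M-V/def2-TZVP//B3LYP-D3(BJ)/def2-SVP in the gas phase that comes to 60.0 kcal/mol. For the two ends of the path it yields a 15.0 kcal/mol reaction energy in electronic energy between the minima at the two ends of the path at ωB97M-V/def2-TZVP//B3LYP-D3(BJ)/def2-SVP in the gas phase. Going from B3LYP-D3(BJ)/def2-SVP to ωB97M-V/def2-TZVP//B3LYP-D3(BJ)/def2-SVP, in electronic energy in the gas phase, raises the barrier, counted from the minimum at the reactant end of the path, by 2.5 kcal/mol.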